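`C/[N:4]=[C:8](C)/[CH:7]=[C:3](/c1ccc(F)cc1)[CH3:1]`

The bond to be made is H1-N4 and the bond to be broken is H1-C1, in the reaction `C/[N:4]=[C:8](C)/[CH:7]=[C:3](/c1ccc(F)cc1)[CH3:1]>>C[NH:4]/[C:8](C)=[CH:7]\[C:3](c1ccc(F)cc1)=[CH2:1]`. As drawn, from left to right, this step is a [1,5] sigmatropic shift of hydrogen from a methyl group, cis to the imine carbon and facing the lone pair of nitrogen, to the nitrogen of a 1-azadiene, giving a dienamine. The drawn structures can be read along the chain of reacting atoms. C1 is a methyl carbon on C3, and C3 also carries the fluorophenyl ring and is doubly bonded to C7. C7 is joined to C8, and C8 carries a methyl group and is doubly bonded to N4. N4 bears a methyl group of its own. H1 leaves one end of this five-atom chain, C1, C3, C7, C8, N4, and arrives at the other. In the product, C1-C3 rises to a double bond and C7-C8 rises to a double bond, while C3-C7 drops to a single bond and C8-N4 drops to a single bond. The fluorophenyl ring and the methyl groups on C8 and N4 remain attached where they were.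

The saddle point of this shift and the minima on both sides were optimised at B3LYP-D3(BJ)/def2-SVP in the gas phase, and every other level named below is a single point on those geometries. Two questions are open. How far does the barrier for carrying H1 from C1 to N4 differ from level to level? And how high is it at each of them? For what follows, here the level is B3LYP-D3(BJ)/def2-SVP in the gas phase, energies are told in electronic energy and a barrier is measured from the reactant at its lowest located minimum, save where something else is named.

The shifts come in turn. The comparison starts with a change of basis set alone. Set against B3LYP-D3(BJ)/def2-SVP, B3LYP-D3(BJ)/def2-TZVP//B3LYP-D3(BJ)/def2-SVP raises the barrier, counted from the reactant at its lowest located minimum, by 1.8 kcal/mol; both barriers are in electronic energy in the gas phase. The remaining three levels keep that basis set and change the functional. With the second functional, set against B3LYP-D3(BJ)/def2-SVP, PBE0-D3(BJ)/def2-TZVP//B3LYP-D3(BJ)/def2-SVP moves the barrier, counted from the reactant at its lowest located minimum, by 0.4 kcal/mol: the two values count as about the same; both barriers are in electronic energy in the gas phase. With the third, set against B3LYP-D3(BJ)/def2-SVP, M06-2X/def2-TZVP//B3LYP-D3(BJ)/def2-SVP raises the barrier, counted from the reactant at its lowest located minimum, by 3.5 kcal/mol; both barriers are in electronic energy in the gas phase. The fourth functional completes the set: set against B3LYP-D3(BJ)/def2-SVP, ωB97X-D/def2-TZVP//B3LYP-D3(BJ)/def2-SVP raises the barrier, counted from the reactant at its lowest located minimum, by 3.4 kcal/mol; both barriers are in electronic energy in the gas phase.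

Now the barriers themselves, in the same order. For the passage of H1 from C1 to N4, the calculation gives a barrier of 23.4 kcal/mol at B3LYP-D3(BJ)/def2-SVP in the gas phase, in electronic energy, above the reactant at its lowest located minimum. The change of basis set leads to a barrier of 25.2 kcal/mol at B3LYP-D3(BJ)/def2-TZVP//B3LYP-D3(BJ)/def2-SVP in the gas phase, in electronic energy, above the reactant at its lowest located minimum. The second functional yields a barrier of 23.0 kcal/mol at PBE0-D3(BJ)/def2-TZVP//B3LYP-D3(BJ)/def2-SVP in the gas phase, in electronic energy, above the reactant at its lowest located minimum. The third assigns the same saddle point a barrier of 26.9 kcal/mol at M06-2X/def2-TZVP//B3LYP-D3(BJ)/def2-SVP in the gas phase, in electronic energy, above the reactant at its lowest located minimum. The fourth assigns it a barrier of 26.8 kcal/mol at ωB97X-D/def2-TZVP//B3LYP-D3(BJ)/def2-SVP in the gas phase, in electronic energy, above the reactant at its lowest located minimum.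

One question concerns the two ends of the path: what energy separates `C/N=C(C)/C=C(\C)c1ccc(F)cc1` from `C=C(/C=C(/C)NC)c1ccc(F)cc1`? The two minima are separated by a 0.7 kcal/mol reaction energy at B3LYP-D3(BJ)/def2-SVP in the gas phase, in electronic energy, between the reactant and the product, each at its lowest located minimum. The single point with the change of basis set returns a 1.0 kcal/mol reaction energy at B3LYP-D3(BJ)/def2-TZVP//B3LYP-D3(BJ)/def2-SVP in the gas phase, in electronic energy, between the reactant and the product, each at its lowest located minimum. The second functional returns a 0.6 kcal/mol reaction energy at PBE0-D3(BJ)/def2-TZVP//B3LYP-D3(BJ)/def2-SVP in the gas phase, in electronic energy, between the reactant and the product, each at its lowest located minimum. The third returns a 0.6 kcal/mol reaction energy at M06-2X/def2-TZVP//B3LYP-D3(BJ)/def2-SVP in the gas phase, in electronic energy, between the reactant and the product, each at its lowest located minimum. The series closes with a 1.1 kcal/mol reaction energy at ωB97X-D/def2-TZVP//B3LYP-D3(BJ)/def2-SVP in the gas phase, in electronic energy, between the reactant and the product, each at its lowest located minimum.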